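Four bonds to settle in `FC(F)[CH2:8][OH:7].C/[N:1]=[CH:5]/C1CCC1>>FC(F)[CH:8]=[O:7].C[NH:1][CH2:5]C1CCC1`: H8-C5 and H7-N1 form, H8-C8 and O7-H7 break. Beside them, C8-O7 rises to a double bond and C5-N1 drops to a single bond. As drawn, from left to right, this step is an uncatalysed transfer of two hydrogens from an alcohol to an imine. I read the atoms off once more. H8 passes from C8 to C5, and H7 passes from O7 to N1. The alcohol keeps its difluoromethyl group. The imine keeps its methyl group on nitrogen and its four-membered carbon ring on the other end.

Now the level. I take the saddle point and the minima on both sides as they were optimised at B3LYP-D3(BJ)/def2-SVP in the gas phase. Every other level I use is a single point on those structures, and nothing is reoptimised. Three questions stand open. How high is the saddle point? How far does that barrier differ from one level to another? What becomes of the reaction energy across those levels? I commit to an order: the geometry's own level, then the dispersion term taken off, then one basis set after another, and the remaining level at the end.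

Energies are given in electronic energy at B3LYP-D3(BJ)/def2-SVP in the gas phase and a barrier is counted from the separated molecules, unless something else is named. I begin with the geometry's own level. The calculation has a barrier that comes to 16.2 kcal/mol in electronic energy above the separated molecules at B3LYP-D3(BJ)/def2-SVP in the gas phase. For the overall step I note a reaction energy that comes to 4.1 kcal/mol in electronic energy between the separate, relaxed molecules of the two sides at B3LYP-D3(BJ)/def2-SVP in the gas phase.

Now I take the dispersion term away and keep the basis set. Here I find a barrier that comes to 22.8 kcal/mol in electronic energy above the separated molecules at B3LYP/def2-SVP//B3LYP-D3(BJ)/def2-SVP in the gas phase. The overall step comes with a reaction energy that comes to 4.4 kcal/mol in electronic energy between the separate, relaxed molecules of the two sides at B3LYP/def2-SVP//B3LYP-D3(BJ)/def2-SVP in the gas phase. What does the dispersion term do, then? At B3LYP-D3(BJ)/def2-SVP, in electronic energy, the D3(BJ) dispersion term lowers the barrier, counted from the separated molecules, by 6.6 kcal/mol.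

Next the basis set. I put the dispersion term back and change the basis set. I write down a barrier that comes to 17.6 kcal/mol in electronic energy above the separated molecules at B3LYP-D3(BJ)/6-31G(d)//B3LYP-D3(BJ)/def2-SVP in the gas phase. Beside it goes a reaction energy that comes to 3.3 kcal/mol in electronic energy between the separate, relaxed molecules of the two sides at B3LYP-D3(BJ)/6-31G(d)//B3LYP-D3(BJ)/def2-SVP in the gas phase. How large is the shift? From B3LYP-D3(BJ)/def2-SVP to B3LYP-D3(BJ)/6-31G(d)//B3LYP-D3(BJ)/def2-SVP the barrier, counted from the separated molecules, rises by 1.4 kcal/mol; both barriers are in electronic energy in the gas phase.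

I stay with that basis set and take the dispersion term off again. The calculation puts the step at a barrier that comes to 24.2 kcal/mol in electronic energy above the separated molecules at B3LYP/6-31G(d)//B3LYP-D3(BJ)/def2-SVP in the gas phase. The two sides show a reaction energy that comes to 3.7 kcal/mol in electronic energy between the separate, relaxed molecules of the two sides at B3LYP/6-31G(d)//B3LYP-D3(BJ)/def2-SVP in the gas phase. From B3LYP-D3(BJ)/def2-SVP to B3LYP/6-31G(d)//B3LYP-D3(BJ)/def2-SVP the barrier, counted from the separated molecules, rises by 8.0 kcal/mol; both barriers are in electronic energy in the gas phase.

One more basis set, with the dispersion term back in place. Now I have a barrier that comes to 21.6 kcal/mol in electronic energy above the separated molecules at B3LYP-D3(BJ)/def2-TZVP//B3LYP-D3(BJ)/def2-SVP in the gas phase. With it stands a reaction energy that comes to 4.9 kcal/mol in electronic energy between the separate, relaxed molecules of the two sides at B3LYP-D3(BJ)/def2-TZVP//B3LYP-D3(BJ)/def2-SVP in the gas phase. From B3LYP-D3(BJ)/def2-SVP to B3LYP-D3(BJ)/def2-TZVP//B3LYP-D3(BJ)/def2-SVP the barrier, counted from the separated molecules, rises by 5.4 kcal/mol; both barriers are in electronic energy in the gas phase.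

One level remains. The step here carries a barrier that comes to 26.9 kcal/mol in electronic energy above the separated molecules at ωB97M-V/def2-TZVP//B3LYP-D3(BJ)/def2-SVP in the gas phase. For the overall step I record a reaction energy that comes to 4.6 kcal/mol in electronic energy between the separate, relaxed molecules of the two sides at ωB97M-V/def2-TZVP//B3LYP-D3(BJ)/def2-SVP in the gas phase. From B3LYP-D3(BJ)/def2-SVP to ωB97M-V/def2-TZVP//B3LYP-D3(BJ)/def2-SVP the barrier, counted from the separated molecules, rises by 10.7 kcal/mol; both barriers are in electronic energy in the gas phase.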